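`C[C@@:5]1(CC#N)[CH2:2][CH:4]=[N:6]1`

Notes for later, on what "the barrier" of one saddle point means. The reactant is a ring of four atoms. C5 is the quaternary ring carbon: it carries a methyl group and a cyanomethyl group, with the cyano group standing one carbon out from C5. C5 is bonded to N6 and to C2, a ring methylene. C2 is bonded to C4, which bears one hydrogen and is double-bonded to N6.

The step as drawn is `C[C@@:5]1(CC#N)[CH2:2][CH:4]=[N:6]1>>C/[C:5](CC#N)=[N:6]\[CH:4]=[CH2:2]`.

The step drawn here, read from left to right, is a four-electron ring opening of a 1-azetine.

In the drawing, C2-C5 breaks. C2-C4 rises to a double bond, N6-C5 rises to a double bond, and C4-N6 drops to a single bond. The product is an open chain: C5 still holds its methyl and cyanomethyl groups, and C2 is now a methylene end.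

Open questions. How high is the saddle point? From where is that height counted? What happens to the number when the same geometries go to other levels? Where does the step end up in energy?

Here the level is ωB97M-V/def2-TZVP//B3LYP-D3(BJ)/def2-SVP in the gas phase, energies are told in electronic energy and a barrier is measured from the reactant at its lowest located minimum, save where something else is named. On that count the step has a barrier that comes to 40.4 kcal/mol above the reactant at its lowest located minimum, in electronic energy at ωB97M-V/def2-TZVP//B3LYP-D3(BJ)/def2-SVP in the gas phase.

Now the starting point. One molecule reacts here, so the choice lies between the reactant at its lowest located minimum and the minimum at the reactant end of the path. The second count gives a barrier that comes to 40.4 kcal/mol above the minimum at the reactant end of the path, in electronic energy at ωB97M-V/def2-TZVP//B3LYP-D3(BJ)/def2-SVP in the gas phase.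

Then the level of theory, with the structures left alone. Keeping the structures of the saddle point and of the minima on both sides as B3LYP-D3(BJ)/def2-SVP gave them, the barrier in electronic energy above the reactant at its lowest located minimum in the gas phase is 36.6 kcal/mol at B3LYP-D3(BJ)/def2-SVP, 37.4 kcal/mol at B3LYP-D3(BJ)/6-31G(d), 40.5 kcal/mol at M06-2X/6-311+G(d,p), 40.2 kcal/mol at M06-2X/def2-TZVP and 40.4 kcal/mol at ωB97M-V/def2-TZVP.

Taking the shifts one at a time, from B3LYP-D3(BJ)/def2-SVP to B3LYP-D3(BJ)/6-31G(d)//B3LYP-D3(BJ)/def2-SVP the barrier, counted from the reactant at its lowest located minimum, moves by 0.8 kcal/mol: the two values count as about the same; both barriers are in electronic energy in the gas phase. Next in the comparison, from B3LYP-D3(BJ)/def2-SVP to M06-2X/6-311+G(d,p)//B3LYP-D3(BJ)/def2-SVP the barrier, counted from the reactant at its lowest located minimum, rises by 3.9 kcal/mol; both barriers are in electronic energy in the gas phase. The last shift to note: from B3LYP-D3(BJ)/def2-SVP to M06-2X/def2-TZVP//B3LYP-D3(BJ)/def2-SVP the barrier, counted from the reactant at its lowest located minimum, rises by 3.6 kcal/mol; both barriers are in electronic energy in the gas phase.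

Last question, where the step leads. The step has a -6.9 kcal/mol reaction energy between the minima at the two ends of the path, in electronic energy at B3LYP-D3(BJ)/def2-SVP in the gas phase. The calculation also finds a -2.1 kcal/mol reaction energy between the minima at the two ends of the path, in electronic energy at ωB97M-V/def2-TZVP//B3LYP-D3(BJ)/def2-SVP in the gas phase.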